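The forecaster looked at `O=C(c1ccc(-[c:9]2[n:5][s:7][c:8](=O)[o:6]2)cc1)C(F)(F)F>>O=C(c1ccc([C:9]#[N+:5][S-:7])cc1)C(F)(F)F.O=[C:8]=[O:6]` and reasoned that the transition state would be reached by stretching ring bonds alone, with no new bond to form. As drawn, from left to right, this step is a loss of carbon dioxide from a 1,3,4-oxathiazol-2-one to a nitrile sulfide.

What can be read off the drawing before anything is assumed? The ring of five atoms runs C9, N5, S7, C8, O6 and back to C9. C8 bears an exocyclic oxygen, and C9 bears an aryl group with a trifluoroacetyl group at the opposite position of the benzene ring. Two bonds break, C9-O6 and S7-C8. Carbon dioxide leaves with C8 and O6, while N5 stays on C9 and S7 stays on N5.

How high should the barrier be? The forecaster expected the ring to lose its conjugation before carbon dioxide repaid the cost. It also expected the trifluoroacetyl group to spread some of the charge developing on C9 and so trim the barrier slightly.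

Which bond should stretch more? The forecaster judged S7-C8 to be the weaker of the two. It expected sulfur to accept the building negative charge, and that bond should therefore be stretched the more. C9-O6 should lag because O6 would still donate into C9 while the nitrile formed.

Where should the saddle point sit on the path? The forecaster concluded that both bonds would be well extended with neither broken. The transition state should then lie in the middle.

Each of these claims now needs its own test, and the first concerns the path itself. What kind of path connects the two ends? The structure at its top has a single imaginary frequency of 428i cm-1, and the path runs in one stage.

The next unknown is the cost of reaching that structure, and an energy means nothing until its terms are fixed. What follows is free energy (low modes after Grimme, 1 M) at ωB97M-V/def2-TZVP on geometries from B3LYP-D3(BJ)/def2-SVP in the gas phase wherever nothing else is named, with each barrier counted from the minimum at the reactant end of the path. How high is the climb? The calculation gives a barrier in free energy (low modes after Grimme, 1 M) above the minimum at the reactant end of the path at ωB97M-V/def2-TZVP//B3LYP-D3(BJ)/def2-SVP in the gas phase that comes to 40.3 kcal/mol. The blind forecast of 33.0 kcal/mol for the barrier in free energy (low modes after Grimme, 1 M) above the minimum at the reactant end of the path at ωB97M-V/def2-TZVP//B3LYP-D3(BJ)/def2-SVP in the gas phase lies 7.3 kcal/mol under the calculated value.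

That figure covers only the ascent, so the balance of the whole step still has to be asked for. The step comes with a reaction energy of 13.8 kcal/mol in free energy (low modes after Grimme, 1 M) between the minima at the two ends of the path at ωB97M-V/def2-TZVP//B3LYP-D3(BJ)/def2-SVP in the gas phase.

Energies leave the geometry open. What do the breaking bonds measure at the top of the path? The carbon-oxygen bond runs from C9-O6 at 1.36 Å at the reactant end of the path to C9-O6 at 2.02 Å at the transition state. The forecast of 1.90 Å for C9-O6 is 0.12 Å shorter than the calculated value and counts as a hit.

The sulfur side needs its own check. There the path runs from S7-C8 at 1.80 Å at the reactant end of the path to S7-C8 at 2.24 Å at the transition state. The forecast of 2.35 Å for S7-C8 is 0.11 Å longer than the calculated value and counts as a hit.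

A distance does not tell how much of a bond remains, and that has to be known before anything can be said about position on the path. Bond orders are Wiberg bond orders in the IAO basis and charges are IAO charges, at B3LYP-D3(BJ)/def2-SVP. What remains of the two ring bonds? The bond order of C9-O6 at the transition state, 0.28, is smaller than that of S7-C8, 0.49. Measured against the product, C9-O6 has covered 73% of the way to its product bond order at the transition state, and S7-C8 has covered 52% of the way to its product bond order. At the transition state, C9-O6 is further along than S7-C8. The forecast that S7-C8 would stretch more and C9-O6 would lag does not hold. A separate measure lies in the vibration that opens the ring: of the stretching of the two breaking bonds in the imaginary mode, C9-O6 makes up 58%.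

The bonds that stay deserve a look as well, since each fragment has to take its final form. The structure at the top of the path has C9-N5 with a bond order of 2.20 at the transition state and C8-O6 with a bond order of 1.55.

Charges can be read only beside their starting values, so each atom gets both. The path takes O6 from O6 with a charge of -0.29 e at the reactant end of the path to O6 with a charge of -0.42 e at the transition state. For C8 the pair runs from C8 with a charge of 0.37 e at the reactant end of the path to C8 with a charge of 0.52 e at the transition state. S7 goes from S7 with a charge of 0.36 e at the reactant end of the path to S7 with a charge of 0.11 e at the transition state.

Two remaining measures locate the structure on the path. The two breaking bonds have made 63% of their change in bond order on average, with a synchronicity of 0.84 at the transition state. The blind forecast that the transition state would be central does not hold: the saddle point is late.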